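Looking at `C/[CH:6]=[CH:1]\O` and `N[CH:8]=O` on the board, the forecaster thought at once of a four-centre addition. To the forecaster, H8 would have to sit bridged between C8 and C6 while C1 and C8 approach each other. The forecaster reasoned that such an arrangement should allow only poor overlap between the breaking sigma bond and the pi bond, and that this should make the step demanding.

Let us write down what the drawings themselves tell us. In the reactants C8 carries H8, an amino group and the carbonyl oxygen; C1 carries the hydroxyl group and is doubly bonded to C6, which carries the methyl group. In the product `C[CH2:6][CH:1](O)[C:8](N)=O` we see four changes. C6-H8 forms. C1-C8 forms. C8-H8 breaks. C1-C6 drops to a single bond. The reacting atoms C1, C6, H8 and C8 make a ring of four at the saddle point.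

Next, the substituents. The forecaster argued that the hydroxyl group should push electron density toward C6, and that a hydrogen arriving from a formyl carbon would be hydridic if anything. The forecaster concluded that the polarities of the two partners would be mismatched. It reasoned that the amino group should strengthen the formyl bond to hydrogen and should make C8 a poorer partner for C1. Both effects were expected to push the barrier upward. The forecaster thought that the new carbon-carbon bond should make the step moderately exothermic, and that this would keep the transition state from being very late. From there the forecaster pictured H8 roughly equidistant from its two carbons, and it expected the transition state to be central.

Now we turn to the geometry. The calculation gives 1.62 Å for C6-H8 and 1.70 Å for C1-C8 and 1.23 Å for C8-H8 at the transition state. A word on definitions comes next: charges are IAO charges and bond orders are Wiberg bond orders in the IAO basis, at B3LYP-D3(BJ)/def2-SVP on the data set's geometries. On how far each bond has changed: C1-C8 stands at 74% of its change in bond order at the transition state, and C6-H8 stands at 26% of its change in bond order. For the breaking bond, C8-H8 stands at 32% of its change in bond order. For the old double bond the calculation gives a C1-C6 bond order of 1.08. Averaged over the set, the three forming and breaking bonds have made 44% of their change in bond order on average.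

Then we come to the energies, and we fix the convention: energies are given in electronic energy at B3LYP-D3/TZVP in the gas phase, unless something else is named, and a barrier is counted from the separate reactants, each as the data set optimised it on its own. Bond orders and charges are ours, at B3LYP-D3(BJ)/def2-SVP on the geometries of the RGD1 data set; the energies are that set's own, at B3LYP-D3/TZVP; the set assigned the saddle point to this reaction with a trained classifier, and it reports no path followed from it at a DFT level. The calculation gives a 68.9 kcal/mol barrier in electronic energy at B3LYP-D3/TZVP in the gas phase (above the separate reactants, each as the data set optimised it on its own). Between the two sides it gives a reaction energy of -25.4 kcal/mol in electronic energy at B3LYP-D3/TZVP in the gas phase (between the molecules of the two sides, each as the data set optimised it on its own). For the way back we have a reverse barrier in electronic energy at B3LYP-D3/TZVP in the gas phase (above the product as the data set optimised it on its own) that comes to 94.4 kcal/mol.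

We go through the items one by one. On the forming bond to hydrogen: the blind forecast of 1.45 Å for C6-H8 at the transition state was 0.17 Å too short. On the breaking bond to hydrogen: the forecast of 1.40 Å for C8-H8 was 0.17 Å too long. On the position of the saddle point: the blind forecast that the transition state would be central holds: this is a central transition state. On the barrier: the blind forecast of 47.0 kcal/mol for the barrier in electronic energy at B3LYP-D3/TZVP in the gas phase (above the separate reactants, each as the data set optimised it on its own) was 21.9 kcal/mol too low.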